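Which bonds are new and which are gone in the step `CC(C)[C:6]#[N+:4][CH-:1][C:8]1=[C:5]([CH3:10])CCC1>>CC(C)/[CH:6]=[N:4]/[CH:1]=[C:8]1/CCC[C:5]1=[CH2:10]`, and what stands at its reacting atoms? The reactant `[CH3:10][C:5]1=[C:8]([CH-:1][N+:4]#[C:6]C(C)C)CCC1` carries an isopropyl group on C6 and a methyl group, made up of C10 and its hydrogens, on C5. The step drawn here, read from left to right, is a [1,6] shift of hydrogen from a methyl group, cis to the dipole on the far carbon of the vinyl group, to the nitrile carbon of a C-vinyl nitrile ylide, giving a 2-azatriene. The reactant holds one ring of five carbon atoms. The ring's double bond joins C5 and C8, and C8 bears the chain that begins at C1. That chain holds the formal charges of the reactant, the positive one on N4 and the negative one on C1, and C1 bears one hydrogen. The product `[CH2:10]=[C:5]1CCC/[C:8]1=[CH:1]/[N:4]=[CH:6]/C(C)C` is a neutral molecule. On its side the former H10 is bonded to C6 and stands beside the isopropyl group there: the H10-C6 bond is new, and the H10-C10 bond is gone. C10 is now a methylene end with two hydrogens. C10-C5 rises to a double bond, which lies outside the ring. C5-C8 drops to a single bond. C8-C1 rises to a double bond, and C1 keeps its one hydrogen. N4 has a triple bond in the reactant and a double bond in the product. The level is B3LYP-D3(BJ)/def2-SVP in the gas phase, for geometries and harmonic frequencies too; the two reaction energies told here are taken between the reactant and the product, each at its lowest located minimum, as the product side's energy less the reactant side's; throughout this class one molecule becomes another; each species counts as an ideal gas at 1 atm, 298.15 K; what is called the entropy term is minus the temperature times the change of entropy: plus where entropy is lost, minus where it is gained. A correction of +2.3 kcal/mol leads from this step's reaction energy of -20.2 kcal/mol in electronic energy to -17.9 kcal/mol in free energy. The number of molecules stays the same, so translation and nearly all rotation carry over: the entropy term alone comes to +1.9 kcal/mol; zero-point energy and thermal enthalpy make up the other +0.4 kcal/mol of the correction. Class aside, over 17,607 computed steps in which one molecule becomes another, none larger than 26 non-hydrogen atoms, the corrections have their median at +0.1 kcal/mol; -1.6 kcal/mol to +3.1 kcal/mol holds four in five; so the rule by the count of molecules reads, for a step of no known class: its electronic reaction energy unchanged, with 3.0 kcal/mol as the margin. Among 166 counted steps of this class the median correction is +2.2 kcal/mol; +1.3 kcal/mol to +3.2 kcal/mol holds four in five; this step's own correction lies inside that range. To estimate the reaction energy in free energy of a further step of this class, add 2.2 kcal/mol to its electronic reaction energy and allow a margin of 1.0 kcal/mol, that range's farthest reach from its median, which covers at least four in five of the counted steps; what the margin covers is the correction's spread, not the error of a reaction energy. This step by the count of molecules: -20.2 kcal/mol unchanged, against -17.9 kcal/mol from the calculation, a gap of 2.3 kcal/mol, inside the count's margin of 3.0 kcal/mol. The class's rule, worked likewise: -20.2 kcal/mol plus 2.2 kcal/mol gives -18.0 kcal/mol, and that lies 0.1 kcal/mol from the computed -17.9 kcal/mol, inside the class's margin of 1.0 kcal/mol; here the class's rule comes nearer.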